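In `CCO/[CH:7]=[CH:9]/[O:8][CH2:4]/[CH:5]=[CH:6]/C>>CCO[C@@H:7]([C@H:6](C)[CH:5]=[CH2:4])[CH:9]=[O:8]`, the bond to be made is C7-C6 and the bond to be broken is O8-C4. The step drawn here, read from left to right, is a Claisen-type [3,3]-sigmatropic rearrangement of an allyl vinyl or allyl aryl ether, sulfide or amine.

The reactant is an open chain with two ether oxygens. O8 links the alkene carbon C9 to the methylene carbon C4. The vinyl part of the ether consists of C7 and C9, each bearing one hydrogen; C9 carries O8, and C7 carries an ethoxy group, whose oxygen and ethyl carbons keep all their bonds. The allyl part runs from C4 through C5, which bears one hydrogen, to C6, which bears one hydrogen and a methyl group. The reactant has its double bonds between C7 and C9 and between C5 and C6. Each is drawn trans: the ethoxy group is trans to O8, and the methyl group is trans to C4.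

In this step, C9-O8 rises to a double bond and C4-C5 rises to a double bond, while C7-C9 drops to a single bond and C5-C6 drops to a single bond. At the saddle point, the reacting atoms C7, C9, O8, C4, C5 and C6 form a ring of six atoms, with a chair shape.

The product is an open chain with C7-C6 as its new bond, an aldehyde group at C9 and a terminal vinyl group, C5 and C4, on C6. C7 now bears the ethoxy group, one hydrogen, C9 and C6. C6 bears the methyl group, one hydrogen, C5 and C7. Both C7 and C6 are stereocentres, each drawn with a defined configuration.

The geometries come from B3LYP-D3(BJ)/def2-SVP; the barriers, electronic energies in the gas phase, count from the reactant at its lowest located minimum. 26.6 kcal/mol at B3LYP/def2-SVP, 21.6 kcal/mol at B3LYP-D3(BJ)/def2-SVP: this step's barrier moves by -5.0 kcal/mol between the two. The 2,091 steps of its class computed alike show -3.3 kcal/mol in the median for that change, eight of ten between -5.2 kcal/mol and -1.6 kcal/mol: this step lies inside that span. What to allow for on a next step of this class computed alike: 1.9 kcal/mol around the barrier at B3LYP/def2-SVP with the class's median added, as in eight of ten or more of these steps. Tried on this step: 23.3 kcal/mol expected, 21.6 kcal/mol found at B3LYP-D3(BJ)/def2-SVP: off by 1.7 kcal/mol, inside the allowance.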